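`CC[N:4]=[N+:5]=[N-:3].C1COC(C[C:8]#[CH:7])O1>>CC[n:4]1[n:5][n:3][cH:7][c:8]1CC1OCCO1`

`CC[N:4]=[N+:5]=[N-:3].COC(=O)CC[C:8]#[CH:7]>>CC[n:4]1[n:5][n:3][cH:7][c:8]1CCC(=O)OC`

Read from left to right, both reactions drawn here are of one class: each is a 1,3-dipolar cycloaddition of an azide to an alkyne.

The single change between the two structures lies in the alkyne: the 1,3-dioxolan-2-yl member carries a 1,3-dioxolan-2-yl group where the (methoxycarbonyl)methyl member carries a (methoxycarbonyl)methyl group. In each member this group stands on a methylene carbon, and that methylene carbon is bonded to the alkyne carbon C8, so the changed group sits not on a reacting atom but on a neighbour of one. The 1,3-dioxolan-2-yl group is a saturated five-membered ring of three carbon atoms and two oxygen atoms, attached through the carbon between the oxygens; the (methoxycarbonyl)methyl group is a methylene carbon bearing a methyl ester. The other alkyne carbon, C7, bears hydrogen. The partner in both members is ethyl azide, with its ethyl group on N4 of the chain N4, N5, N3. Two bonds form, N4-C8 and N3-C7, and no bond breaks. N4-N5 and N5-N3, drawn as double bonds in the azide, and the C8-C7 triple bond become bonds of the new ring. Each product is a triazole, a five-membered ring of three nitrogen atoms and two carbon atoms. Ethyl stands on N4, hydrogen on C7, and on C8 the methylene carbon with the changed group.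

Two barriers that lie 1.0 kcal/mol or less apart count as too close to call; a barrier means, for both members, the height above the separated molecules; the barriers are given in electronic energy, all of them at B3LYP-D3(BJ)/def2-SVP; the energies in both media rest on the geometries optimised in the gas phase. In the gas phase one finds a barrier of 11.5 kcal/mol for the 1,3-dioxolan-2-yl member and of 12.6 kcal/mol for the (methoxycarbonyl)methyl member: the two lie 1.1 kcal/mol apart, and the 1,3-dioxolan-2-yl member has the lower barrier. The barriers in a conductor-like polarizable continuum model of toluene are 13.2 kcal/mol for the 1,3-dioxolan-2-yl member and 14.2 kcal/mol for the (methoxycarbonyl)methyl member: the two lie 1.0 kcal/mol apart, too close to call. Going from the gas phase to the conductor-like model of toluene, the barrier of the 1,3-dioxolan-2-yl member moves by +1.7 kcal/mol, that of the (methoxycarbonyl)methyl member by +1.6 kcal/mol; the gap between the two, counted as the (methoxycarbonyl)methyl member's barrier less the 1,3-dioxolan-2-yl member's, changes from +1.1 kcal/mol to +1.0 kcal/mol, by 0.1 kcal/mol. Over 420 counted pairs, made of 327 reactions of this class, a barrier's move has a median size of 1.2 kcal/mol, a gap's move one of 0.2 kcal/mol, and eight of ten gaps move by no more than 0.5 kcal/mol; 226 of the pairs have a gap that is called in the gas phase: in the conductor-like model of toluene the order is kept in 201 of these, turned round in none and too close to call in 25; this pair is one of those counted. Where a further pair of the class comes in, the gap in the conductor-like model of toluene is usually found within 0.5 kcal/mol of the gap in the gas phase; a single barrier is another matter: its median move, 1.2 kcal/mol, is at least twice the gap's, 0.2 kcal/mol; none of these numbers says how accurate the continuum model is. This pair's own move of the gap, 0.1 kcal/mol, lies within the 0.5 kcal/mol that covers eight cases of ten; the 1,3-dioxolan-2-yl member has the lower barrier in the gas phase; in the conductor-like model of toluene the two are too close to call.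

How often such an estimate holds was counted on some computed cases of the class; for further cases it may hold less often.

With the geometries unchanged, a better level, ωB97M-V/def2-TZVP, gives gas-phase barriers of 18.5 kcal/mol for the 1,3-dioxolan-2-yl member and 19.2 kcal/mol for the (methoxycarbonyl)methyl member.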